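I start with what is drawn. `Clc1ccc([N:5]=[N+:4]=[N-:7])cc1` has three nitrogens in a row. N5 carries the ring with the chlorine. N4 sits in the middle with the formal plus charge. N7 is the bare end with the formal minus charge. Now the partner, `COC(=O)[CH:3]=[CH2:9]`. It has one carbon-carbon double bond. C3 bears the ester group and one hydrogen. C9 is the bare methylene end.

Both ends of the nitrogen chain must bond to both ends of the double bond. Two bonds form, and N5, N4, N7, C3 and C9 close into a ring of five atoms. C9-C3 drops to a single bond. N5-N4 drops to a single bond too. That much I can commit to.

The ends can pair in two ways. I write out one of them: `Clc1ccc([N:5]=[N+:4]=[N-:7])cc1.COC(=O)[CH:3]=[CH2:9]>>COC(=O)[C@H:3]1[N:7]=[N:4][N:5](c2ccc(Cl)cc2)[CH2:9]1`. Here N5-C9 forms and N7-C3 forms. The ester carbon lands on the terminal nitrogen, and this is the substituted carbon at terminal nitrogen path. Now I swap the partners: `Clc1ccc([N:5]=[N+:4]=[N-:7])cc1.COC(=O)[CH:3]=[CH2:9]>>COC(=O)[C@@H:3]1[N:5](c2ccc(Cl)cc2)[N:4]=[N:7][CH2:9]1`. Here N5-C3 forms and N7-C9 forms. The ester carbon lands on the nitrogen that bears the ring, and this is the substituted carbon at substituted nitrogen path. The ring has the same five atoms in both products. Only the neighbours differ.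

What should one expect from the structures alone? The forecaster reasoned that the filled orbital of the nitrogen chain would meet the empty orbital of the ester-bearing double bond. It mistakenly expected the largest coefficient of that filled orbital to sit on N7, though in an azide it sits on the substituted nitrogen, N5. It also mistook N5 for the more electrophilic end of the chain, which is really N7. The empty orbital should be polarised toward C9. The forecaster argued that negative character would gather on C3 and, from its mistaken ranking of the two nitrogen ends, that N5 would be best able to accept it. The forecaster expected that the substituted carbon at substituted nitrogen path would have the lower barrier.

What follows is electronic energy at ωB97M-V/def2-TZVP on geometries from B3LYP-D3(BJ)/def2-SVP in the gas phase, with each barrier counted from the separated molecules, wherever nothing else is named. The blind forecast that the substituted carbon at substituted nitrogen path would have the lower barrier does not hold: the barrier in electronic energy above the separated molecules at ωB97M-V/def2-TZVP//B3LYP-D3(BJ)/def2-SVP in the gas phase on the substituted carbon at terminal nitrogen path, 16.2 kcal/mol, and that on the substituted carbon at substituted nitrogen path, 15.5 kcal/mol, are about the same.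

Now I go inside the two transition states. The reacting atoms form a ring of five atoms in each. The ester group is s-cis in each. By bond order is meant the Wiberg bond order in the IAO basis, at B3LYP-D3(BJ)/def2-SVP.

I take the substituted carbon at terminal nitrogen path. N5-C9 has covered 39% of the way to its product bond order at the transition state of the substituted carbon at terminal nitrogen path, and N7-C3 has covered 33% of the way to its product bond order.

Now the substituted carbon at substituted nitrogen path. N5-C3 has covered 31% of the way to its product bond order at the transition state of the substituted carbon at substituted nitrogen path, and N7-C9 has covered 46% of the way to its product bond order.

Next I set the two barriers side by side. The barrier in electronic energy above the separated molecules at ωB97M-V/def2-TZVP//B3LYP-D3(BJ)/def2-SVP in the gas phase of the substituted carbon at substituted nitrogen path and that of the substituted carbon at terminal nitrogen path lie 0.7 kcal/mol apart, which counts as about the same. The substituted carbon at substituted nitrogen path and the substituted carbon at terminal nitrogen path lie too close to name a winner.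

What about the product side? The reaction energy in electronic energy between the separate, relaxed molecules of the two sides at ωB97M-V/def2-TZVP//B3LYP-D3(BJ)/def2-SVP in the gas phase on the substituted carbon at terminal nitrogen path, -28.5 kcal/mol, and that on the substituted carbon at substituted nitrogen path, -28.8 kcal/mol, are about the same.

Where on the path do the saddle points stand? The transition state is early in both paths. For the pair of forming bonds, the mean share of their change in bond order that the two forming bonds have made at the transition state of the substituted carbon at terminal nitrogen path, 36%, and that at the transition state of the substituted carbon at substituted nitrogen path, 38%, are about the same.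

How evenly do the two forming bonds move on each path? The synchronicity at the transition state of the substituted carbon at terminal nitrogen path, 0.92, is larger than that at the transition state of the substituted carbon at substituted nitrogen path, 0.80.

I finish with the barriers at the level of the geometries: the barrier in electronic energy above the separated molecules at B3LYP-D3(BJ)/def2-SVP in the gas phase on the substituted carbon at terminal nitrogen path, 10.7 kcal/mol, is higher than that on the substituted carbon at substituted nitrogen path, 8.9 kcal/mol.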